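`C/C=[C:3](C)\[N:8]=[C:4](\C)[NH2:2]`

A methyl group and the amino nitrogen N2 sit on C4, which is double-bonded to N8, and N8 is joined on its other side to C3, an alkene carbon with a methyl group of its own: `C/C=[C:3](C)\[N:8]=[C:4](\C)[NH2:2]>>C[C:4]#[N:8].C/C=[C:3](/C)[NH2:2]`. This step is classed by the bonds that change in it: a carbon-nitrogen bond forms, two carbon-nitrogen bonds break and a carbon-nitrogen double bond becomes a triple bond; the other members are steps that start from one molecule, taken from a public data set and computed anew, that share this pattern. The sorting looks at the changing bonds and at which of them share an atom, at nothing beyond in the molecule; the members hold up to 9 non-hydrogen atoms.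

The one molecule on the left is an amidine with an alkenyl group on N8. C3 is the alkene carbon of that group that touches nitrogen, and its partner in the double bond carries a hydrogen and a methyl group. N2 carries two hydrogens, and N8 carries none. Both C3 and C4 are bonded to N8, which puts N2 and C3 at the two ends of the chain N2, C4, N8, C3. In the step the amino group changes carbon: C4-N2 breaks and the new bond C3-N2 forms. C3-N8 breaks as well, and C4-N8 rises to a triple bond. At the saddle point the reacting atoms C3, N8, C4 and N2 form a ring of four atoms. Two molecules come out of the one: acetonitrile, with C4 bearing its methyl group and a triple bond to N8, and an enamine, with C3 bearing the amino group N2.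

B3LYP-D3(BJ)/def2-SVP, gas phase, for energies, geometries and harmonic frequencies alike; in this class one molecule passes through the saddle point, and both barriers count from the minimum at the reactant end of the path. The energy that vibrations keep at absolute zero, the zero-point energy, differs between starting point and saddle point: that difference is added to the electronic barrier. The electronic barrier of this step, 87.2 kcal/mol, becomes 84.7 kcal/mol with zero-point energy: the correction amounts to -2.5 kcal/mol. Among 36 steps of this class the correction runs from -2.9 kcal/mol to -1.9 kcal/mol in four cases of five, with -2.2 kcal/mol as its median; the step told here lies inside that range. Taking 2.2 kcal/mol off the electronic barrier of each of these steps gave the one with zero-point energy to within 0.7 kcal/mol in at least four cases in five: the margin to keep. Here: 85.0 kcal/mol with the median correction, 84.7 kcal/mol by the calculation: 0.3 kcal/mol apart, inside the margin.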